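`CC[C:8](=[O:5])/[CH:4]=[C:6](/C)[O:9][C:3](=O)c1c(F)c(F)c(F)c(F)c1F`

How far does the barrier of this step move from one kind of calculation to the other, and what does that tell me about a next step like it?

Start with what sits on the reacting atoms as drawn: an ethyl group on C8, a methyl group on C6, and on O9 an acyl group whose carbon, C3, bears a benzene ring with five fluorine atoms. The step as drawn is `CC[C:8](=[O:5])/[CH:4]=[C:6](/C)[O:9][C:3](=O)c1c(F)c(F)c(F)c(F)c1F>>CC/[C:8]([O:5][C:3](=O)c1c(F)c(F)c(F)c(F)c1F)=[CH:4]/[C:6](C)=[O:9]`. As drawn, from left to right, this step is a 1,5-shift of an acyl group between the two oxygens of an enol ester of a 1,3-dicarbonyl compound.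

Now take the reactant atom by atom. C8 is a ketone carbon, with O5 as its doubly bonded oxygen. Its neighbour C4 bears one hydrogen and is joined by a double bond to C6. The double bond between C4 and C6 is drawn with C8 and O9 on the same side. The chain O5, C8, C4, C6, O9 thus links the two oxygens through three carbons. O9 is the ester oxygen, joined to C6 and C3, and C3 keeps its own doubly bonded oxygen throughout. No atom carries a formal charge on either side.

Two bonds change partners at C3: O9-C3 breaks and O5-C3 forms. Along the chain, C8-C4 rises to a double bond and C6-O9 rises to a double bond, while O5-C8 drops to a single bond and C4-C6 drops to a single bond.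

What is new in the product is the ester link from O5 to C3 and the ketone at C6, whose doubly bonded oxygen is O9. C8 now bears the ethyl group and O5, with O5 and C6 drawn on the same side of its double bond to C4.

Counted from the reactant at its lowest located minimum: electronic energies, gas phase, geometries from B3LYP-D3(BJ)/def2-SVP throughout. This step's barrier is 16.1 kcal/mol at M06-2X/def2-TZVP and 13.8 kcal/mol at ωB97M-V/def2-TZVP: it moves by -2.3 kcal/mol. Eight of ten of the 160 steps of its class computed alike show a move between -2.6 kcal/mol and -1.7 kcal/mol, with a median of -2.1 kcal/mol: this step lies inside that span. The barrier at M06-2X/def2-TZVP with the class's median added came within 0.5 kcal/mol of the barrier at ωB97M-V/def2-TZVP in eight of ten or more of these steps: allow for as much on a next step of the class. Tried on this step: 14.0 kcal/mol expected, 13.8 kcal/mol found at ωB97M-V/def2-TZVP: off by 0.2 kcal/mol, inside the allowance.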